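The forecaster reasoned from the drawn step `[BH3-:3][NH3+:6].Fc1cc(F)cc([CH:9]=[O:4])c1>>[BH2:3][NH2:6].Fc1cc(F)cc([CH2:9][OH:4])c1` that H3 on the anionic boron would leave as a hydride and H6 on the cationic nitrogen as a proton. The step drawn here, read from left to right, is a transfer of two hydrogens from an amine borane to a carbonyl group. Partner A is `[BH3-:3][NH3+:6]`, which bears B3, N6, H3 and H6, and partner B is `[O:4]=[CH:9]c1cc(F)cc(F)c1`, which bears O4 and C9.

On the left of the equation, B3 bears H3 and two further hydrogens, and N6 bears H6 and two further hydrogens. B3 and N6 are joined by a single line, with a formal negative charge on boron and a formal positive charge on nitrogen. On the right, neither atom carries a formal charge. In partner B, C9 is the carbon of the aldehyde group and O4 its oxygen, and the two fluorine atoms stand meta to that group on the benzene ring. The drawing requires H6-O4 and H3-C9 to form and requires H6-N6 and B3-H3 to break, while C9-O4 drops to a single bond.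

The forecaster judged that these two hydrogens would suit the carbonyl group, with C9 as the electrophilic end and O4 as the basic end. It reasoned that the meta fluorine atoms would act by induction and make C9 more electron-poor. That should lower the barrier relative to an unsubstituted aromatic aldehyde. The forecaster thought that conjugation with the ring would deactivate the aldehyde and partly cancel that effect. From the balance of these two effects the forecaster inferred a figure for the barrier. The forecaster expected B3-H3 to be stretched beyond its normal length with H3 already in bonding reach of C9. It pictured the proton as only partly transferred, so that H6-O4 would still be long. It reasoned that the hydride would be ahead of the proton. The forecaster concluded that the transition state would be central overall.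

How high is the climb from the two separated molecules to the saddle point? Barriers are counted from the separated molecules; unless something else is named they are given in electronic energy, in the gas phase, at ωB97M-V/def2-TZVP//B3LYP-D3(BJ)/def2-SVP. The saddle point of this step has a single imaginary frequency of 835i cm-1. The calculation gives a barrier in electronic energy above the separated molecules at ωB97M-V/def2-TZVP//B3LYP-D3(BJ)/def2-SVP in the gas phase that comes to 5.3 kcal/mol. The blind forecast of 22.0 kcal/mol for the barrier in electronic energy above the separated molecules at ωB97M-V/def2-TZVP//B3LYP-D3(BJ)/def2-SVP in the gas phase lies 16.7 kcal/mol over the calculated value. From one side of the equation to the other stands a -22.2 kcal/mol reaction energy in electronic energy between the separate, relaxed molecules of the two sides at ωB97M-V/def2-TZVP//B3LYP-D3(BJ)/def2-SVP in the gas phase.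

What does reaching the saddle point cost each molecule, and what do the two molecules gain from meeting there? The electronic distortion energy of partner A at B3LYP-D3(BJ)/def2-SVP in the gas phase, 21.4 kcal/mol, is larger than that of partner B, 13.1 kcal/mol. Against this distortion stands an electronic interaction energy of -34.4 kcal/mol between the two distorted partners at the transition state at B3LYP-D3(BJ)/def2-SVP in the gas phase.

Where do the four bonds stand in length? At boron, the computed path has B3-H3 at 1.23 Å at the reactant end of the path and B3-H3 at 1.37 Å at the transition state. The forecast of 1.38 Å for B3-H3 is 0.01 Å longer than the calculated value and counts as a hit. The same hydrogen meets the aldehyde carbon with H3-C9 at 1.41 Å, set against H3-C9 at 1.11 Å at the product end of the path. On the nitrogen side the optimised structures have H6-N6 at 1.04 Å at the reactant end of the path and H6-N6 at 1.16 Å at the transition state. The oxygen holds the incoming hydrogen with H6-O4 at 1.35 Å, set against H6-O4 at 0.97 Å at the product end of the path. The blind forecast of 1.45 Å for H6-O4 at the transition state is 0.10 Å longer than the calculated value and counts as a hit.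

Lengths alone leave open how much electron density has moved and how far each bond has travelled between its two ends. By bond order is meant the Wiberg bond order in the IAO basis, by charge the IAO charge, at B3LYP-D3(BJ)/def2-SVP. Between the two molecules, partner A has given up 0.28 e of charge at the transition state, and partner B has taken up 0.28 e of charge at the transition state. Among the bonds to the two moving hydrogens, the bond order of H6-O4 at the transition state, 0.30, is smaller than that of H3-C9, 0.41, and the bond order of H6-N6 at the transition state, 0.59, is larger than that of B3-H3, 0.51. The two heavy-atom bonds of the reaction centre stand at C9-O4 with a bond order of 1.37 at the transition state and B3-N6 with a bond order of 0.92.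

The motion across the saddle point is shared out among the four bonds in the imaginary mode. There, H3-C9 makes up 37% of the stretching of the four forming and breaking bonds in the imaginary mode, and H6-O4 makes up 28% of the stretching of the four forming and breaking bonds in the imaginary mode. The two breaking bonds supply the remainder: H6-N6 makes up 18% of the stretching of the four forming and breaking bonds in the imaginary mode, and B3-H3 makes up 17% of the stretching of the four forming and breaking bonds in the imaginary mode.

How far has each bond come? B3-H3 has made 48% of its change in bond order at the transition state, and H3-C9 has made 44% of its change in bond order. For the bonds at H6, H6-O4 has made 31% of its change in bond order, and H6-N6 has made 30% of its change in bond order. The four forming and breaking bonds have made 38% of their change in bond order on average. Concerning the position of the saddle point along the path, the blind forecast that the transition state would be central does not hold: this is an early transition state.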